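Read the structures as drawn: `O=[N+]([O-])c1ccc([C:5]#[N+:4][CH2-:2])cc1.[CH:1]#[CH:9]>>O=[N+]([O-])c1ccc([C:5]2=[N:4][CH2:2][CH:9]=[CH:1]2)cc1`. C5 carries a benzene ring with a nitro group para to it, and C5 is triply bonded to N4, which bears a formal positive charge. C2 is a methylene end on N4 with a formal negative charge. C1 and C9 of acetylene carry one hydrogen each. The step drawn here, read from left to right, is a 1,3-dipolar cycloaddition of a nitrile ylide to an alkyne. Two bonds must form, C5-C1 and C2-C9. The product holds a five-membered ring.

What could be said before any energy is known? The forecaster reasoned that high-lying frontier orbitals would make the dipole reactive. It thought the nitrophenyl group would draw negative charge out of the dipole. That group was expected to lift the barrier slightly above that of an unsubstituted dipole. The forecaster judged that acetylene would give no strong electronic push. On the energy of reaction, it reasoned that two new sigma bonds would replace two pi bonds. It also judged the dipole to be a high-energy species. The forecaster concluded that the step would release energy.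

How high is the barrier, and counted from what? Throughout, unless something else is named, barriers are counted from the separated molecules and given in electronic energy, in the gas phase, at ωB97M-V/def2-TZVP//B3LYP-D3(BJ)/def2-SVP. The calculation places the saddle point at a 7.2 kcal/mol barrier above the separated molecules, in electronic energy at ωB97M-V/def2-TZVP//B3LYP-D3(BJ)/def2-SVP in the gas phase. As for the height of this climb, the blind forecast of 9.0 kcal/mol for the barrier in electronic energy above the separated molecules at ωB97M-V/def2-TZVP//B3LYP-D3(BJ)/def2-SVP in the gas phase proved 1.8 kcal/mol too high, which counts as a hit.

The next question is zero-point motion, and here the saddle point sits at an 8.1 kcal/mol barrier above the separated molecules, in electronic energy with zero-point energy at ωB97M-V/def2-TZVP//B3LYP-D3(BJ)/def2-SVP in the gas phase. Thermal terms come next, and enthalpy brings a 7.4 kcal/mol barrier above the separated molecules, in enthalpy at ωB97M-V/def2-TZVP//B3LYP-D3(BJ)/def2-SVP in the gas phase. What happens once free energy is asked for? The same saddle point then stands at a 17.6 kcal/mol barrier above the separated molecules, in free energy (harmonic, 1 atm) at ωB97M-V/def2-TZVP//B3LYP-D3(BJ)/def2-SVP in the gas phase.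

Can soft vibrations be trusted as harmonic? The treatment of low modes after Grimme gives each vibration an entropy between that of a harmonic oscillator and that of a free rotor, closer to the rotor the softer the vibration, while zero-point energy and enthalpy stay harmonic. That treatment yields an 18.1 kcal/mol barrier above the separated molecules, in free energy (low modes after Grimme, 1 atm) at ωB97M-V/def2-TZVP//B3LYP-D3(BJ)/def2-SVP in the gas phase.

Which standard state is meant must also be known. The harmonic treatment then has a 15.7 kcal/mol barrier above the separated molecules, in free energy (harmonic, 1 M) at ωB97M-V/def2-TZVP//B3LYP-D3(BJ)/def2-SVP in the gas phase. The Grimme treatment has a 16.2 kcal/mol barrier above the separated molecules, in free energy (low modes after Grimme, 1 M) at ωB97M-V/def2-TZVP//B3LYP-D3(BJ)/def2-SVP in the gas phase.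

Where does the step lead? The path ends at a -92.1 kcal/mol reaction energy between the minima at the two ends of the path, in electronic energy at B3LYP-D3(BJ)/def2-SVP in the gas phase. Its end points also carry a -95.3 kcal/mol reaction energy between the minima at the two ends of the path, in electronic energy at ωB97M-V/def2-TZVP//B3LYP-D3(BJ)/def2-SVP in the gas phase. The two sides show a -99.1 kcal/mol reaction energy between the separate, relaxed molecules of the two sides, in electronic energy at ωB97M-V/def2-TZVP//B3LYP-D3(BJ)/def2-SVP in the gas phase. On that final figure, the blind forecast of -61.0 kcal/mol for the reaction energy in electronic energy between the separate, relaxed molecules of the two sides at ωB97M-V/def2-TZVP//B3LYP-D3(BJ)/def2-SVP in the gas phase proved 38.1 kcal/mol too high.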